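`N#C[C@@H]1[C@@H]2[CH2:3][C@@H:1]2[O:7]1`

Which bonds have to be made and broken among C1, C3, O7 and H1 in `N#C[C@@H]1[C@@H]2[CH2:3][C@@H:1]2[O:7]1>>N#C[C@@H]1[C@H]([CH3:3])[C-:1]=[O+:7]1`?

Steps of two public data sets, computed anew, with the same pattern of forming, breaking and order-changing bonds between the same elements make up its class.

One bond is made and two are broken. C3-H1 forms, while C1-H1 breaks and C1-C3 breaks. O7-C1 rises to a double bond.

What is the reactant? It is an uncharged fused bicycle with five ring atoms. A three-membered ring of carbon atoms holds C1, C3 and a methine carbon. It shares the bond between C1 and that methine carbon with a four-membered ring. The four-membered ring holds C1, O7, the same methine carbon and a second methine carbon, which is joined to O7 and bears the cyano group.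

What sits at the reacting atoms? C1 is a bridgehead carbon, bonded to H1, O7, C3 and the shared methine carbon. C3 is a methylene carbon that links C1 to the shared methine carbon. O7 is an ether oxygen between C1 and the carbon with the cyano group. The cyano group stands on none of the named atoms.

Where does H1 end up? It passes from C1 to C3, and the three-membered ring opens in the same step. At the saddle point C1, C3 and H1 form a ring of three atoms, and O7-C1 lies outside it.

What is new in the product? C3 is now a methyl group on the former bridgehead partner of C1, and the four-membered ring remains. C1 bears no hydrogen and a formal negative charge, and O7 bears a formal positive charge across their double bond.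

Geometries from B3LYP-D3(BJ)/def2-SVP; on them electronic energies in the gas phase, barriers from the minimum at the reactant end of the path.

This step's barrier is 56.6 kcal/mol at B3LYP/def2-SVP and 56.4 kcal/mol at B3LYP-D3(BJ)/def2-SVP: it moves by -0.2 kcal/mol.

The class's own record, 223 steps computed alike: a median move of -0.3 kcal/mol, eight of ten from -0.6 kcal/mol to +0.2 kcal/mol: this step lies inside that span.

A small median move, -0.3 kcal/mol: what counts on a next step of this class computed alike is the allowance, 0.5 kcal/mol around the barrier at B3LYP/def2-SVP with the median added: it held in eight of ten or more of these steps.

For this step the sum is 56.3 kcal/mol and the barrier at B3LYP-D3(BJ)/def2-SVP 56.4 kcal/mol: 0.1 kcal/mol apart, within the allowance; taken as it is, the barrier at B3LYP/def2-SVP misses that at B3LYP-D3(BJ)/def2-SVP by 0.2 kcal/mol; this step is itself among the 223 steps counted.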